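`[cH:9]1[cH:4][n:7][n:1][cH:3][n:11]1.C/[CH:2]=[CH:10]/Sc1ccccc1`

C4-C2 and C3-C10 are the two bonds you have to make, and you find them in this reaction: `[cH:9]1[cH:4][n:7][n:1][cH:3][n:11]1.C/[CH:2]=[CH:10]/Sc1ccccc1>>C[C@H:2]1[C@@H:4]2[CH:9]=[N:11][C@@H:3]([N:1]=[N:7]2)[C@@H:10]1Sc1ccccc1`. As drawn, from left to right, this step is a Diels-Alder reaction of an azine with an alkene.

Now read the structures with me, atom by atom. The left-hand molecule, `[cH:9]1[cH:4][n:7][n:1][cH:3][n:11]1`, is a six-membered ring that holds three nitrogens and three carbons. Walk round it and you meet C9, C4, N7, N1, C3, N11, and then C9 again. You see that C4 and C3 stand opposite each other, with N7 and N1 on one side between them and C9 and N11 on the other. The second molecule, `C/[CH:2]=[CH:10]/Sc1ccccc1`, has its double bond between C2 and C10. C2 carries the methyl group, and C10 carries the sulfur with its phenyl ring. So the drawing pairs C2 with C4 and C10 with C3.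

Nothing comes apart as drawn, yet the bonding around those atoms is rewritten. C2-C10 drops to a single bond. Around C4, C4-N7 drops to a single bond and C9-C4 drops to a single bond. Around C3, N1-C3 drops to a single bond and C3-N11 drops to a single bond. Across the ring, N7-N1 rises to a double bond and C9-N11 rises to a double bond. No new bond reaches N7, N1, C9 or N11, and the methyl group, the sulfur and the phenyl ring stay where they are drawn. In `C[C@@H:2]1[C@@H:10](Sc2ccccc2)[C@H:3]2[N:11]=[CH:9][C@@H:4]1[N:7]=[N:1]2`, C4 and C3 are joined through three bridges: C2 and C10, N7 and N1, C9 and N11. Each of C2, C10, C3 and C4 there has four single bonds.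

That is the bookkeeping. Now walk with me along the path, from the left-hand side of the reaction toward the right-hand side. What follows is electronic energy at B3LYP-D3(BJ)/def2-SVP in the gas phase wherever nothing else is named, with each barrier counted from the complex of the two partners. The bond orders are of Wiberg's kind, in the IAO basis.

Keep your eye on C4 and C2, and on C3 and C10. 3% into the stretch of the path in which the bonds change, the electronic energy at B3LYP-D3(BJ)/def2-SVP in the gas phase stands at 10.6 kcal/mol above the complex of the two partners; C4-C2 is 2.61 Å long (bond order 0.06), C3-C10 is 2.66 Å long (0.05).

Where does the transition state lie? The transition state comes at 54% of the stretch of the path in which the bonds change. How far have the two forming bonds come there? The two forming bonds have made 44% of their change in bond order at the transition state, on average: by that measure (under 40% early, over 60% late) it is central; where it lies on the way, in per cent of the stretch, is another measure. Along the path the bonds change in one stage.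

How high is the barrier? The climb comes out as a 25.9 kcal/mol barrier in electronic energy above the complex of the two partners at B3LYP-D3(BJ)/def2-SVP in the gas phase. Beside it stands a 27.9 kcal/mol barrier in electronic energy above the complex of the two partners at ωB97M-V/def2-TZVP//B3LYP-D3(BJ)/def2-SVP in the gas phase.

Back to C4 and C2, and to C3 and C10, at that point. 54% into the stretch of the path in which the bonds change, the electronic energy at B3LYP-D3(BJ)/def2-SVP in the gas phase stands at 25.9 kcal/mol above the complex of the two partners; C4-C2 is 2.09 Å long (bond order 0.44), C3-C10 is 2.16 Å long (0.39).

The point at 54% of that stretch is not the path's end: its energy stands 31.4 kcal/mol above the minimum at the product end of the path. Next comes a -5.5 kcal/mol reaction energy in electronic energy between the minima at the two ends of the path at B3LYP-D3(BJ)/def2-SVP in the gas phase. B3LYP-D3(BJ)/def2-SVP puts this step's reaction energy too high: on the same geometries ωB97M-V/def2-TZVP gives -11.3 kcal/mol.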